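The bonds to make and break, in `FC(F)[CH2:1][OH:6].c1cncc(C[CH:7]=[O:8])c1>>FC(F)[CH:1]=[O:6].c1cncc(C[CH2:7][OH:8])c1`: H1-C7 and H6-O8 form, H1-C1 and O6-H6 break. I also have to account for the two bonds to the oxygens. C1-O6 rises to a double bond, and C7-O8 drops to a single bond.

Now I read each side and pin down what moves. On the left, C1 carries O6 and stands next to a carbon with two fluorines. C7 is a carbonyl carbon, joined through one methylene group to a six-membered ring with one nitrogen. On the right, the roles have swapped. C1 is the carbonyl carbon, and C7 carries O8 with the former H6 on it. H1 travels from C1 to C7. H6 travels from O6 to O8. Nothing else changes its partner. The ring stays as drawn, and so do the fluorines.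

The step drawn here, read from left to right, is an uncatalysed transfer of two hydrogens from an alcohol to a carbonyl group.

I have the step. Two questions stay open, and I take them in turn. How high is the saddle point between these two sides? And how far does that number differ from one level to another?

I fix the structures. The saddle point and the minima on both sides were optimised at B3LYP-D3(BJ)/def2-SVP. Every other level here is a single point on those geometries. Here the level is B3LYP-D3(BJ)/def2-SVP in the gas phase, energies are told in electronic energy and a barrier is measured from the separated molecules, save where something else is named.

I start with the geometry's own level, where the calculation gives a barrier of 21.9 kcal/mol in electronic energy above the separated molecules at B3LYP-D3(BJ)/def2-SVP in the gas phase.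

That is my reference. Now the single points, one at a time. Next in line comes a barrier of 20.1 kcal/mol in electronic energy above the separated molecules at PBE0-D3(BJ)/def2-SVP//B3LYP-D3(BJ)/def2-SVP in the gas phase.

I move on to another name and find a barrier of 25.6 kcal/mol in electronic energy above the separated molecules at ωB97X-D/def2-SVP//B3LYP-D3(BJ)/def2-SVP in the gas phase.

The remaining level has a basis set of its own, and there I find a barrier of 31.4 kcal/mol in electronic energy above the separated molecules at ωB97M-V/def2-TZVP//B3LYP-D3(BJ)/def2-SVP in the gas phase.

Now the two ends of the step. How far apart do the two sides lie at each level? I keep the same order. The geometry's own level yields a reaction energy of 6.9 kcal/mol in electronic energy between the separate, relaxed molecules of the two sides at B3LYP-D3(BJ)/def2-SVP in the gas phase.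

Next comes a reaction energy of 7.2 kcal/mol in electronic energy between the separate, relaxed molecules of the two sides at PBE0-D3(BJ)/def2-SVP//B3LYP-D3(BJ)/def2-SVP in the gas phase.

Then I have a reaction energy of 6.8 kcal/mol in electronic energy between the separate, relaxed molecules of the two sides at ωB97X-D/def2-SVP//B3LYP-D3(BJ)/def2-SVP in the gas phase.

The final level yields a reaction energy of 6.6 kcal/mol in electronic energy between the separate, relaxed molecules of the two sides at ωB97M-V/def2-TZVP//B3LYP-D3(BJ)/def2-SVP in the gas phase.

Back to the barrier. I want each single point set against my reference, one shift at a time, in the order I used. How big is each shift, and in which direction? From B3LYP-D3(BJ)/def2-SVP to PBE0-D3(BJ)/def2-SVP//B3LYP-D3(BJ)/def2-SVP the barrier, counted from the separated molecules, falls by 1.8 kcal/mol; both barriers are in electronic energy in the gas phase.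

Next, from B3LYP-D3(BJ)/def2-SVP to ωB97X-D/def2-SVP//B3LYP-D3(BJ)/def2-SVP the barrier, counted from the separated molecules, rises by 3.7 kcal/mol; both barriers are in electronic energy in the gas phase.

Finally, from B3LYP-D3(BJ)/def2-SVP to ωB97M-V/def2-TZVP//B3LYP-D3(BJ)/def2-SVP the barrier, counted from the separated molecules, rises by 9.5 kcal/mol; both barriers are in electronic energy in the gas phase.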